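Shown the two structures, the forecaster thought first about how willing these partners would be to react. The step as drawn is `C/[N+:8]([CH2-:6])=[CH:3]/[C:7](C)=O.N#CC[CH:9]=[CH2:1]>>C[N:8]1[CH2:6][CH2:1][C@H:9](CC#N)[C@@H:3]1[C:7](C)=O`. As drawn, from left to right, this step is a 1,3-dipolar cycloaddition of an azomethine ylide to an alkene. Partner A is `[CH2-:6]/[N+:8](C)=[CH:3]\[C:7](C)=O`, which bears C3, C6, C7 and N8, and partner B is `[CH2:1]=[CH:9]CC#N`, which bears C1 and C9.

In the drawing, C3 carries the acetyl group through C7, C6 is a bare methylene end, and N8 stands between them with its methyl group. On the other molecule, C1 is the terminal methylene and C9 carries the cyanomethyl arm. Two bonds form, C3-C9 and C6-C1. The product has a five-membered ring holding one nitrogen.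

The forecaster reasoned that a cyano group one methylene away from the double bond would act only as a weak inductive pull. It thought the acetyl group on C3 would spread out negative charge and tame partner A. The forecaster judged this a sluggish pairing. The forecaster expected the step to run strongly downhill and reasoned that this would keep the barrier in check despite the sluggish pairing.

The two new bonds should be unequal. The forecaster reasoned that C6 would be the more electron-rich end of partner A and that C1 would be the open terminal end of the alkene. That pair should be the further along, with the shorter distance. The forecaster expected C3-C9 to trail because the acetyl group would draw electron density away from C3. The forecaster concluded that forming bonds still long against their final single-bond lengths and a strongly downhill step would place the transition state early on the path.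

Now to the calculation. Unless something else is named, an energy here is an electronic energy at ωB97M-V/def2-TZVP on geometries from B3LYP-D3(BJ)/def2-SVP in the gas phase and a barrier is counted from the separated molecules. The transition state computed for this step is the exo one; the endo one lies lower in energy. The climb to the transition state comes out as a 4.6 kcal/mol barrier at ωB97M-V/def2-TZVP//B3LYP-D3(BJ)/def2-SVP in the gas phase, in electronic energy, above the separated molecules. The blind forecast of 15.0 kcal/mol for the barrier in electronic energy above the separated molecules at ωB97M-V/def2-TZVP//B3LYP-D3(BJ)/def2-SVP in the gas phase proved 10.4 kcal/mol too high. Once over the top, the step ends with a reaction energy of -57.2 kcal/mol at ωB97M-V/def2-TZVP//B3LYP-D3(BJ)/def2-SVP in the gas phase, in electronic energy, between the separate, relaxed molecules of the two sides.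

What goes into the climb? Pulling the first molecule out of its relaxed shape takes 10.1 kcal/mol of electronic energy to distort partner A into its transition-state shape at B3LYP-D3(BJ)/def2-SVP in the gas phase. The second molecule asks for 9.1 kcal/mol of electronic energy to distort partner B into its transition-state shape at B3LYP-D3(BJ)/def2-SVP in the gas phase. The contact itself is worth an electronic interaction energy of -20.0 kcal/mol between the two distorted partners at the transition state at B3LYP-D3(BJ)/def2-SVP in the gas phase.

For the frontier orbitals, the calculation places the HOMO of partner A at -5.2 eV at B3LYP-D3(BJ)/def2-SVP and the LUMO of partner B at -0.5 eV at B3LYP-D3(BJ)/def2-SVP. Of the two possible pairings, the gap from the HOMO of partner B to the LUMO of partner A at B3LYP-D3(BJ)/def2-SVP, 6.6 eV, is larger than the gap from the HOMO of partner A to the LUMO of partner B at B3LYP-D3(BJ)/def2-SVP, 4.7 eV.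

Next comes the geometry of the saddle point, where the forming bonds can be read with a ruler. The optimised structure has a C6-C1 distance of 2.13 Å at the transition state. The forecast of 2.15 Å for C6-C1 proved 0.02 Å too long, which counts as a hit. On the acetyl side of partner A, the structure shows a C3-C9 distance of 2.69 Å. The forecast of 2.35 Å for C3-C9 proved 0.34 Å too short. For a yardstick, the finished bonds come in as a C6-C1 distance of 1.53 Å at the product end of the path and a C3-C9 distance of 1.54 Å.

A ruler tells only part of the story, and the electrons come next. The bond orders are of Wiberg's kind, in the IAO basis and the charges are IAO charges, at B3LYP-D3(BJ)/def2-SVP. The forming bonds carry a C6-C1 bond order of 0.41 at the transition state and a C3-C9 bond order of 0.20. At the transition state, C6-C1 is further along than C3-C9. The bonds already in place carry a C9-C1 bond order of 1.56 at the transition state, a C3-C7 bond order of 1.20 and a C6-N8 bond order of 1.33. Measured against the whole path, C6-C1 has made 39% of its change in bond order, and C3-C9 has made 19% of its change in bond order. On average the two forming bonds stand at 29% of their change in bond order. The blind forecast that the transition state would be early holds: the transition state is early.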